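`C[c:7]1[n:8][n:9][n:6](-c2ccccc2Cl)[n:5]1`

Let us take the drawing slowly, before any talk of energies. We have a five-membered ring of one carbon and four nitrogens. The methyl group sits on C7. A chlorophenyl group sits on N6, with its chlorine on the ring carbon next to the one bound to N6. N5 lies between C7 and N6 and carries no group. N8 and N9 form the other bridge between those same two atoms, and they carry no group either.

Written out, the step is `C[c:7]1[n:8][n:9][n:6](-c2ccccc2Cl)[n:5]1>>C[C:7]#[N+:5][N-:6]c1ccccc1Cl.[N:8]#[N:9]`.

The step drawn here, read from left to right, is a loss of dinitrogen from a 2,5-disubstituted tetrazole to a nitrile imine.

Let us read the two sides against each other. Two ring bonds break: C7-N8 and N6-N9. N8 and N9 depart as dinitrogen, drawn with a triple bond between them. C7, N5 and N6 remain as a chain, with a triple bond drawn between C7 and N5. That chain carries formal charges, plus on N5 and minus on N6. The methyl group and the chlorophenyl group are the same on both sides of the arrow.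

Now let us hear a forecaster who has only the drawing. The forecaster reasoned that dinitrogen would be the great gain of the step. The forecaster argued that the price would be high, since the ring would be broken and a charge-separated fragment would be formed. It concluded that the step would be strongly uphill and guessed a figure for the barrier from that. It thought N6-N9 the weaker of the two breaking bonds. Stretching N6-N9 should place negative charge on N6, where the aryl ring could accept it. So the forecaster expected N6-N9 to lengthen ahead of C7-N8. C7-N8 would let go only as the dinitrogen departed. A strongly uphill step should have a transition state that looks like the products, so it should lie late. It expected a single transition state and one continuous descent to the separated products, with no intermediate on the way.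

We now walk the path, and we fix the terms of the walk: the level is B3LYP-D3(BJ)/def2-SVP in the gas phase and the energies are given in electronic energy, unless something else is named; a barrier is counted from the minimum at the reactant end of the path. For the bonds we add one further convention: the bond orders are of Wiberg's kind, in the IAO basis.

We keep our eyes on the two ring bonds that must break. 3% into the stretch of the path in which the bonds change, the electronic energy at B3LYP-D3(BJ)/def2-SVP in the gas phase stands at 10.4 kcal/mol above the minimum at the reactant end of the path; C7-N8 is 1.37 Å long (bond order 1.27), N6-N9 is 1.46 Å long (1.13).

Which of the two bonds changes ahead of the other? Let us mark each one on the stretch. N6-N9 reaches half of its change at 32% of the stretch of the path in which the bonds change, and C7-N8 reaches half of its change at 57% of that stretch. On the sequence of the two, the blind forecast that N6-N9 would change before C7-N8 along the path holds: along the path C7-N8 lags behind N6-N9.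

Where on this stretch is the top of the climb? The transition state comes at 61% of the stretch of the path in which the bonds change. And what do the two ring bonds look like at that saddle point? 61% into the stretch of the path in which the bonds change, the electronic energy at B3LYP-D3(BJ)/def2-SVP in the gas phase stands at 35.5 kcal/mol above the minimum at the reactant end of the path; C7-N8 is 1.76 Å long (bond order 0.55), N6-N9 is 2.19 Å long (0.30). On the position of the saddle point, the blind forecast that the transition state would be late holds: judged by how far the bond changes have come, the transition state is late.

How high is the top? We write on the board a barrier of 35.5 kcal/mol in electronic energy above the minimum at the reactant end of the path at B3LYP-D3(BJ)/def2-SVP in the gas phase. Right next to it we write a barrier of 44.7 kcal/mol in electronic energy above the minimum at the reactant end of the path at ωB97M-V/def2-TZVP//B3LYP-D3(BJ)/def2-SVP in the gas phase. As for the figure, the blind forecast of 40.0 kcal/mol for the barrier in electronic energy above the minimum at the reactant end of the path at B3LYP-D3(BJ)/def2-SVP in the gas phase came out 4.5 kcal/mol too high.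

The blind forecast that the path would run in one stage holds: the path runs in one stage.

Past the saddle point, we look once again at the same two ring bonds. 99% into the stretch of the path in which the bonds change, the electronic energy at B3LYP-D3(BJ)/def2-SVP in the gas phase stands at 23.3 kcal/mol above the minimum at the reactant end of the path; C7-N8 is 2.37 Å long (bond order 0.08), N6-N9 is 2.47 Å long (0.08).

The point at 99% of that stretch is not the path's end: its energy stands 8.1 kcal/mol above the minimum at the product end of the path. The step carries a 15.2 kcal/mol reaction energy in electronic energy between the minima at the two ends of the path at B3LYP-D3(BJ)/def2-SVP in the gas phase.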